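What barrier and reaction energy does each level give for the step `C[SiH:3](C)[CH2:8]/[CH:6]=[CH:7]/c1ccccc1Cl>>C[SiH:3](C)[C@@H:7](c1ccccc1Cl)[CH:6]=[CH2:8]`, and how far does each barrier lie from the value at the level of the geometry?

The bond Si3-C7 has to form and the bond Si3-C8 has to break. In the reactant, the silicon atom Si3 carries two methyl groups and one hydrogen and is bonded to the methylene carbon C8. C8 is joined to C6, and a double bond links C6 to C7. C7 bears a benzene ring with a chlorine on the carbon next to the point of attachment. In the product, Si3 is bonded to C7, which now carries silicon, the same ring and one hydrogen as a stereocentre. C8 has become the terminal methylene of a vinyl group. C8-C6 rises to a double bond, and C6-C7 drops to a single bond. As drawn, from left to right, this step is a 1,3-silyl shift of an allylsilane.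

How high is the saddle point that connects these two structures? What does the reaction energy come to? How far does the barrier differ from one level to another?

The saddle point and the minima on both sides were optimised at B3LYP-D3(BJ)/def2-SVP, and every other level here is a single point on those geometries. For the numbers, unless something else is named, an energy here is an electronic energy at B3LYP-D3(BJ)/def2-SVP in the gas phase, and a barrier is counted from the reactant at its lowest located minimum. The calculation gives a barrier of 46.4 kcal/mol in electronic energy above the reactant at its lowest located minimum at B3LYP-D3(BJ)/def2-SVP in the gas phase. The step as a whole carries a reaction energy in electronic energy between the separate, relaxed molecules of the two sides at B3LYP-D3(BJ)/def2-SVP in the gas phase that comes to 3.9 kcal/mol.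

Next come two levels of one functional, each with its own basis set. The first of these yields a barrier of 46.2 kcal/mol in electronic energy above the reactant at its lowest located minimum at M06-2X/6-311+G(d,p)//B3LYP-D3(BJ)/def2-SVP in the gas phase. For the reaction it has a reaction energy in electronic energy between the separate, relaxed molecules of the two sides at M06-2X/6-311+G(d,p)//B3LYP-D3(BJ)/def2-SVP in the gas phase that comes to 3.1 kcal/mol. As for the shift, going from B3LYP-D3(BJ)/def2-SVP to M06-2X/6-311+G(d,p)//B3LYP-D3(BJ)/def2-SVP, in electronic energy in the gas phase, moves the barrier, counted from the reactant at its lowest located minimum, by 0.1 kcal/mol, which counts as about the same.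

The second of the pair comes out with a barrier of 45.2 kcal/mol in electronic energy above the reactant at its lowest located minimum at M06-2X/def2-TZVP//B3LYP-D3(BJ)/def2-SVP in the gas phase. Its figure for the reaction is a reaction energy in electronic energy between the separate, relaxed molecules of the two sides at M06-2X/def2-TZVP//B3LYP-D3(BJ)/def2-SVP in the gas phase that comes to 3.8 kcal/mol. Here, going from B3LYP-D3(BJ)/def2-SVP to M06-2X/def2-TZVP//B3LYP-D3(BJ)/def2-SVP, in electronic energy in the gas phase, lowers the barrier, counted from the reactant at its lowest located minimum, by 1.1 kcal/mol.

A further functional enters with the basis set just used. Its single point yields a barrier of 46.9 kcal/mol in electronic energy above the reactant at its lowest located minimum at ωB97M-V/def2-TZVP//B3LYP-D3(BJ)/def2-SVP in the gas phase. For the reaction it has a reaction energy in electronic energy between the separate, relaxed molecules of the two sides at ωB97M-V/def2-TZVP//B3LYP-D3(BJ)/def2-SVP in the gas phase that comes to 3.1 kcal/mol. In this case, going from B3LYP-D3(BJ)/def2-SVP to ωB97M-V/def2-TZVP//B3LYP-D3(BJ)/def2-SVP, in electronic energy in the gas phase, moves the barrier, counted from the reactant at its lowest located minimum, by 0.5 kcal/mol, which counts as about the same.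

The last level pairs yet another functional with the basis set of the first single point. Its barrier is a barrier of 49.4 kcal/mol in electronic energy above the reactant at its lowest located minimum at ωB97X-D/6-311+G(d,p)//B3LYP-D3(BJ)/def2-SVP in the gas phase. The reaction side shows a reaction energy in electronic energy between the separate, relaxed molecules of the two sides at ωB97X-D/6-311+G(d,p)//B3LYP-D3(BJ)/def2-SVP in the gas phase that comes to 3.4 kcal/mol. Finally, going from B3LYP-D3(BJ)/def2-SVP to ωB97X-D/6-311+G(d,p)//B3LYP-D3(BJ)/def2-SVP, in electronic energy in the gas phase, raises the barrier, counted from the reactant at its lowest located minimum, by 3.1 kcal/mol.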